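Three bonds change in `c1ccc(CC[C:7]#[CH:4])cc1.Cl[B:8](Cl)[Cl:3]>>Cl[B:8](Cl)/[C:7](CCc1ccccc1)=[CH:4]\[Cl:3]`: C7-B8 forms, C4-Cl3 forms, and B8-Cl3 breaks.

As drawn, from left to right, this step is a haloboration of an alkyne, boron and the halogen adding to one side over four centres.

Read the two sides atom by atom. On the left, C7 and C4 are joined by a triple bond; C4 carries one hydrogen, and C7 carries a two-carbon chain that ends in a six-membered phenyl ring. B8 stands apart with three chlorines, Cl3 among them. On the right, C7 and C4 are joined by a double bond. C7 now holds B8 with its two remaining chlorines, along with the chain, while C4 holds Cl3 and its hydrogen. The chain and the phenyl ring take no part in the bonds that change.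

The saddle point and the minima on both sides of it were optimised at B3LYP-D3(BJ)/def2-SVP in gas phase. Every other level here is a single point on those geometries. Four questions are open. How high is the barrier at the geometry's own level? What does each of the other levels give for this one saddle point? What do the levels give for the reaction energy? And what is the shift at each level?

What follows is electronic energy at B3LYP-D3(BJ)/def2-SVP in the gas phase wherever nothing else is named, with each barrier counted from the separated molecules. The step faces a 10.2 kcal/mol barrier in electronic energy above the separated molecules at B3LYP-D3(BJ)/def2-SVP in the gas phase.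

Next come the single points, beginning with the two that change the basis set alone. One of these gives an 8.2 kcal/mol barrier in electronic energy above the separated molecules at B3LYP-D3(BJ)/6-31G(d)//B3LYP-D3(BJ)/def2-SVP in the gas phase. The other gives a 14.0 kcal/mol barrier in electronic energy above the separated molecules at B3LYP-D3(BJ)/def2-TZVP//B3LYP-D3(BJ)/def2-SVP in the gas phase. The remaining two levels carry other functionals. The calculation with the first of them arrives at a 12.8 kcal/mol barrier in electronic energy above the separated molecules at M06-2X/6-31G(d)//B3LYP-D3(BJ)/def2-SVP in the gas phase. The second yields a 12.7 kcal/mol barrier in electronic energy above the separated molecules at ωB97X-D/def2-SVP//B3LYP-D3(BJ)/def2-SVP in the gas phase.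

Now the two ends of the step, the relaxed molecules on the left and on the right. At the geometry's own level the step has a -20.9 kcal/mol reaction energy in electronic energy between the separate, relaxed molecules of the two sides at B3LYP-D3(BJ)/def2-SVP in the gas phase. The single points follow in the same order. The opening one comes to a -23.1 kcal/mol reaction energy in electronic energy between the separate, relaxed molecules of the two sides at B3LYP-D3(BJ)/6-31G(d)//B3LYP-D3(BJ)/def2-SVP in the gas phase. Its neighbour comes to a -17.6 kcal/mol reaction energy in electronic energy between the separate, relaxed molecules of the two sides at B3LYP-D3(BJ)/def2-TZVP//B3LYP-D3(BJ)/def2-SVP in the gas phase. Then there is a -20.0 kcal/mol reaction energy in electronic energy between the separate, relaxed molecules of the two sides at M06-2X/6-31G(d)//B3LYP-D3(BJ)/def2-SVP in the gas phase. The series closes with a -20.4 kcal/mol reaction energy in electronic energy between the separate, relaxed molecules of the two sides at ωB97X-D/def2-SVP//B3LYP-D3(BJ)/def2-SVP in the gas phase.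

What remains is the shift in the barrier against the geometry's own level, taken in the same order.

For the opening change of basis set, going from B3LYP-D3(BJ)/def2-SVP to B3LYP-D3(BJ)/6-31G(d)//B3LYP-D3(BJ)/def2-SVP, in electronic energy in the gas phase, lowers the barrier, counted from the separated molecules, by 2.0 kcal/mol. Then, for the other basis set, going from B3LYP-D3(BJ)/def2-SVP to B3LYP-D3(BJ)/def2-TZVP//B3LYP-D3(BJ)/def2-SVP, in electronic energy in the gas phase, raises the barrier, counted from the separated molecules, by 3.8 kcal/mol. Turning to the other functionals, going from B3LYP-D3(BJ)/def2-SVP to M06-2X/6-31G(d)//B3LYP-D3(BJ)/def2-SVP, in electronic energy in the gas phase, raises the barrier, counted from the separated molecules, by 2.6 kcal/mol. Finally, going from B3LYP-D3(BJ)/def2-SVP to ωB97X-D/def2-SVP//B3LYP-D3(BJ)/def2-SVP, in electronic energy in the gas phase, raises the barrier, counted from the separated molecules, by 2.5 kcal/mol.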